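The question asks how high the barrier of this step is and what that number depends on: `C[C:5]([O:2][C@H:9](c1cccc(Cl)c1)[CH:7]=[CH2:4])=[CH2:6]>>C[C:5](=[O:2])[CH2:6][CH2:4]/[CH:7]=[CH:9]\c1cccc(Cl)c1`. C9 bears an aryl ring with a meta chlorine and is bonded to O2 and C7. C5 bears a methyl group and is bonded to O2 and to the methylene carbon C6. C4 is the methylene end of the vinyl group on C9. C6-C4 is the new bond and O2-C9 breaks. C5-O2 rises to a double bond, C9-C7 rises to a double bond, C6-C5 drops to a single bond and C7-C4 drops to a single bond. The step drawn here, read from left to right, is a Claisen-type [3,3]-sigmatropic rearrangement of an allyl vinyl or allyl aryl ether, sulfide or amine. At the transition state the reacting atoms form a ring of six atoms, a chair.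

The forecaster reasoned that the aryl ring on C9 would tolerate developing positive charge and ease the breaking of O2-C9. It thought the methyl on C5 would stabilize the developing carbonyl. The meta chlorine should raise the barrier slightly. The forecaster argued that the cis alkene would need a pseudoaxial aryl group at some cost to the barrier. For the overall energy, the forecaster reasoned that exchanging a carbon-carbon pi bond and a carbon-oxygen sigma bond for a carbon-oxygen pi bond and a carbon-carbon sigma bond would release much energy. It expected the ketone and the conjugated alkene to add to this, and it expected the cis geometry to give some back.

The setting, unless another is named: electronic energy, ωB97M-V/def2-TZVP//B3LYP-D3(BJ)/def2-SVP, the gas phase, with a barrier measured from the reactant at its lowest located minimum. The step has a 32.3 kcal/mol barrier at ωB97M-V/def2-TZVP//B3LYP-D3(BJ)/def2-SVP in the gas phase, in electronic energy, above the reactant at its lowest located minimum. The blind forecast of 27.0 kcal/mol for the barrier in electronic energy above the reactant at its lowest located minimum at ωB97M-V/def2-TZVP//B3LYP-D3(BJ)/def2-SVP in the gas phase came out 5.3 kcal/mol too low.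

Zero-point energy brings a 31.3 kcal/mol barrier at ωB97M-V/def2-TZVP//B3LYP-D3(BJ)/def2-SVP in the gas phase, in electronic energy with zero-point energy, above the reactant at its lowest located minimum. The enthalpy of activation is the enthalpy difference between the transition state and the reactant, with zero-point and thermal terms added to the electronic energies. The calculation places a 30.8 kcal/mol barrier at ωB97M-V/def2-TZVP//B3LYP-D3(BJ)/def2-SVP in the gas phase, in enthalpy, above the reactant at its lowest located minimum. Free energy comes next, with a 32.6 kcal/mol barrier at ωB97M-V/def2-TZVP//B3LYP-D3(BJ)/def2-SVP in the gas phase, in free energy (harmonic, 1 atm), above the reactant at its lowest located minimum. The treatment of low modes gives a 32.1 kcal/mol barrier at ωB97M-V/def2-TZVP//B3LYP-D3(BJ)/def2-SVP in the gas phase, in free energy (low modes after Grimme, 1 atm), above the reactant at its lowest located minimum. The standard state then leaves a 32.1 kcal/mol barrier at ωB97M-V/def2-TZVP//B3LYP-D3(BJ)/def2-SVP in the gas phase, in free energy (low modes after Grimme, 1 M), above the reactant at its lowest located minimum.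

The same saddle point also stands at a 24.2 kcal/mol barrier at ωB97M-V/def2-TZVP//B3LYP-D3(BJ)/def2-SVP in the gas phase, in electronic energy, above the minimum at the reactant end of the path.

Now for where the step leads. The path closes with a reaction energy of -28.2 kcal/mol at ωB97M-V/def2-TZVP//B3LYP-D3(BJ)/def2-SVP in the gas phase, in electronic energy, between the minima at the two ends of the path. The same two minima carry a reaction energy of -28.3 kcal/mol at B3LYP-D3(BJ)/def2-SVP in the gas phase, in electronic energy, between the minima at the two ends of the path. The step has a reaction energy of -20.3 kcal/mol at ωB97M-V/def2-TZVP//B3LYP-D3(BJ)/def2-SVP in the gas phase, in electronic energy, between the reactant and the product, each at its lowest located minimum. The blind forecast of -21.0 kcal/mol for the reaction energy in electronic energy between the reactant and the product, each at its lowest located minimum at ωB97M-V/def2-TZVP//B3LYP-D3(BJ)/def2-SVP in the gas phase came out 0.7 kcal/mol too low, which counts as a hit.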